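The bonds to be made and broken can be read from the labels of `C[C:9]#[N+:2][CH2-:5].C[C:6]#[C:8]C1OCCO1>>C[C:9]1=[N:2][CH2:5][C:8](C2OCCO2)=[C:6]1C`: C9-C6 and C5-C8 form, and no bond breaks. One partner is an open chain: C9 carries a methyl group and is triply bonded to N2, which has a formal positive charge, and N2 is bonded to C5, a methylene end with a formal negative charge. The other partner is built around a carbon-carbon triple bond between C6 and C8. C6 carries a methyl group. C8 carries a saturated ring, attached through the ring carbon that lies between the two ring oxygens. That ring has five atoms: three carbons and two oxygens. At the former triple bond, C6-C8 drops to a double bond, and the triple bond from C9 to N2 becomes a double bond. The product has a new ring of five atoms, four carbons and one nitrogen. N2 and C5 bear no formal charge in it, and C5 is now a methylene group joined to N2 and C8.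

For this reaction's class there is a card (a summary in numbers, counted over reactions of one class), made from 30 reactions that we computed ourselves; as drawn, each is a 1,3-dipolar cycloaddition of a nitrile ylide to an alkyne; without exception they pair a nitrile ylide with a disubstituted alkyne. Energies are electronic energies at ωB97M-V/def2-TZVP//B3LYP-D3(BJ)/def2-SVP in the gas phase; a barrier counts from the complex of the two partners. The card's barriers: median 13.1 kcal/mol; eight in ten from 10.8 kcal/mol to 16.2 kcal/mol. The card checks itself: one member is left out and estimated by the median of the rest, and so each in turn; the mean miss is 1.7 kcal/mol, and for 70% of the members the estimate comes within two kcal/mol. Made without this reaction, the estimate is 13.1 kcal/mol. The barrier that the calculation finds for this reaction is 13.2 kcal/mol. Among the card's barriers this one lies inside the span that holds eight of ten. The estimate stands 0.1 kcal/mol too low, which is smaller than the 1.7 kcal/mol that the card errs by on the mean. At the saddle point, for C9-C6 the card's middle eight tenths run from 2.33 Å to 2.51 Å, the card's estimate is 2.45 Å, the calculated length 2.48 Å; for C5-C8 the card's middle eight tenths run from 2.42 Å to 2.63 Å, the card's estimate is 2.54 Å, the calculated length 2.49 Å. To within 0.03 Å the calculation has the two forming bonds equally long, whereas the estimate makes C5-C8 the longer.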